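`CC(=O)[CH:2]=[N+:6]=[N-:3].C[C:5]#[C:1]Br`

Notes to self, reading the drawing: an acetyl group sits on C2 next to its one hydrogen, N6 beside it carries the formal plus, the end atom N3 carries the formal minus, and on the other partner a methyl group stands on C5 and a bromine on C1. The whole step as drawn is `CC(=O)[CH:2]=[N+:6]=[N-:3].C[C:5]#[C:1]Br>>CC(=O)[C@@H:2]1[N:6]=[N:3][C:5](C)=[C:1]1Br`. As drawn, from left to right, this step is a 1,3-dipolar cycloaddition of a diazo compound to an alkyne. The first molecule is a diazo ketone, with the carbonyl carbon bonded to C2 of the chain C2, N6, N3. The second is an alkyne whose two triply bonded carbons are C5 and C1. Two bonds form: C2-C1 and N3-C5. C2-N6 drops to a single bond, and C1-C5 is drawn triple in the alkyne and double in the product. The product is a five-membered ring of C2, N6, N3, C5 and C1, and neither nitrogen bears a formal charge in it. C2 is a stereocentre there, bearing hydrogen, the acetyl group, N6 and C1, and the product is drawn as one configuration. Barriers are heights above the separated molecules; one level serves throughout, B3LYP-D3(BJ)/def2-SVP, and the energies are electronic; nothing was optimised in a solvent model: the gas-phase geometries are kept, and the energy in such a model is computed on them as they are. The barrier of this step is 16.8 kcal/mol in the gas phase, 18.0 kcal/mol in a conductor-like polarizable continuum model of toluene, a shift of +1.2 kcal/mol with the change of medium. In the class as counted, 739 steps, the barrier shifts by a median of +1.0 kcal/mol, in eight of ten steps by +0.1 kcal/mol to +1.7 kcal/mol; this step, itself counted, lies within that span. As for a further step of this class, add 1.0 kcal/mol to its barrier in the gas phase to estimate the one in the conductor-like model of toluene; the margin that goes with the estimate is 0.9 kcal/mol, the span's greatest distance from the median; the margin speaks of the shift alone and leaves open whether the continuum model is right; at 0.9 kcal/mol the margin is over half of the median's 1.0 kcal/mol: the rule says which way the barrier shifts rather than how far. Worked through for this step, 16.8 kcal/mol plus 1.0 kcal/mol equals 17.8 kcal/mol, beside 18.0 kcal/mol computed in the conductor-like model of toluene, so that 0.2 kcal/mol lies between the two, inside the margin; with nothing added the gap would be 1.2 kcal/mol.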